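`C[Se@@:3](=[O:4])[C:7](C)(C)[CH:9](CC#N)CC#N`

Two methyl groups sit on C7 and two cyanomethyl groups on C9 in this step: `C[Se@@:3](=[O:4])[C:7](C)(C)[CH:9](CC#N)CC#N>>C[Se:3][OH:4].C[C:7](C)=[C:9](CC#N)CC#N`. As drawn, from left to right, this step is a selenoxide syn elimination. In the reactant, Se3 carries a methyl group, a double bond to O4 and a single bond to C7, a carbon with no hydrogen on it. Next door, C9 is joined to C7 and carries H9, the one hydrogen on that carbon. A methylene stands between C9 and each cyano group. H9 passes from carbon to oxygen: the bond H9-C9 breaks and the bond H9-O4 forms. The bond C7-Se3 breaks, which splits the reactant into two molecules. Se3-O4 drops to a single bond, and C9-C7 rises to a double bond. At the saddle point the reacting atoms form a ring of five atoms: Se3, O4, H9, C9 and C7. O4 ends as a hydroxyl group on Se3, and the new double bond carries four carbon groups. Gas phase, electronic energies, barriers from the reactant at its lowest located minimum; the geometries come from B3LYP-D3(BJ)/def2-SVP. +0.1 kcal/mol: by so much this step's barrier moves from M06-2X/def2-TZVP, 21.6 kcal/mol, to ωB97M-V/def2-TZVP, 21.7 kcal/mol. In its class 151 steps are computed alike, median move +0.7 kcal/mol; eight of ten moves range from +0.4 kcal/mol to +1.1 kcal/mol: this step lies under the lower end of that span. The ωB97M-V/def2-TZVP barrier of a next step computed alike is estimated from its M06-2X/def2-TZVP barrier by adding the class's median, and 0.4 kcal/mol is the allowance: the sum lay that near in eight of ten or more of the steps counted. The bare distance between this step's two barriers is 0.1 kcal/mol; adding the median gives 22.3 kcal/mol and leaves 0.6 kcal/mol: outside the allowance; for this one step adding the median widens the miss. None of the 151 steps counted is this step.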